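Before any number, the drawing has to be read: `CC(C)[C:6]#[N+:2][N-:9][C:7](c1ccccc1)=[O:5]>>CC(C)[c:6]1[n:2][n:9][c:7](-c2ccccc2)[o:5]1`. On the left, C6 carries an isopropyl group and is triply bonded to N2, which has the formal positive charge. Next to N2 stands N9, with the formal negative charge, and N9 is joined to C7. C7 carries the phenyl ring and is doubly bonded to O5. The reacting atoms thus run in a chain: C6, N2, N9, C7, O5. The isopropyl group stands on one end of that chain, and the phenyl ring stands on the atom next to the other end. The product has a five-membered ring. As drawn, from left to right, this step is a ring closure of an N-acyl nitrile imine to a 1,3,4-oxadiazole.

What has to change? One bond forms, C6-O5, and none breaks as drawn. C7-O5 drops to a single bond, N9-C7 rises to a double bond, and C6-N2 is drawn triple on the left and double on the right. Several things remain open. How close do C6 and O5 come at the saddle point? How much of each bond change has happened there? Does charge pass between O5 and C6 on the way? And what does all this cost in energy?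

Take the distance. The optimised structure has C6-O5 measuring 2.33 Å at the transition state, and the finished ring has C6-O5 measuring 1.36 Å at the product end of the path.

The bonding needs its own measure. For that, the charges are IAO charges and the bond orders are of Wiberg's kind, in the IAO basis, at B3LYP-D3(BJ)/def2-SVP. At the saddle point the calculation finds a C6-O5 bond order of 0.20 at the transition state, and C6-O5 has made 15% of its change in bond order. What of the three changing bonds already present in the chain? The same structure has an N9-C7 bond order of 1.22, a C6-N2 bond order of 2.28 and a C7-O5 bond order of 1.59.

Now the charges, atom by atom. The carbon end of the new bond has 0.09 e on C6 at the reactant end of the path and 0.18 e on C6 at the transition state. The oxygen end has -0.50 e on O5 at the reactant end of the path and -0.48 e on O5 at the transition state.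

Where between reactant and product does this structure lie? In the calculation, the saddle point is early, and the path has a single stage.

That leaves the energy. Unless something else is named, an energy here is an electronic energy at ωB97M-V/def2-TZVP on geometries from B3LYP-D3(BJ)/def2-SVP in the gas phase, and a barrier is counted from the minimum at the reactant end of the path. For this ring closure the calculation yields a 4.6 kcal/mol barrier in electronic energy above the minimum at the reactant end of the path at ωB97M-V/def2-TZVP//B3LYP-D3(BJ)/def2-SVP in the gas phase. Where does the step end? The two ends of the path are separated by a reaction energy in electronic energy between the minima at the two ends of the path at ωB97M-V/def2-TZVP//B3LYP-D3(BJ)/def2-SVP in the gas phase that comes to -39.9 kcal/mol.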